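Which bonds have to be made and broken in `OC[C@H:8]([C:2]#[CH:4])[CH:5]=[O:1]>>[O+:1]#[C-:5].OC[CH:8]=[C:2]=[CH2:4]`? Read off the drawn structures, C4-H5 forms and C5-H5 breaks, so the hydrogen on the aldehyde carbon C5 ends up on the alkyne end C4. C8-C5 breaks too, and C5 departs with O1 as a separate molecule. C5-O1 rises to a triple bond, C2-C4 drops to a double bond, and C8-C2 rises to a double bond. The hydroxymethyl group on C8 stays where it is.

That is a list of changes, and a sceptic asks what carries them out. The calculation locates a saddle point for this step, and it and the minima on both sides were optimised at B3LYP-D3(BJ)/def2-SVP in gas phase. At the saddle point, five of the six named atoms form a ring, and a bond that changes lies outside it. Every other level here is a single point on those structures.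

Two things now have to be known. How high is this saddle point at the level that found it? And what figure does each other level attach to it? A barrier belongs to some level, so each answer has to name one.

Throughout, energies are given in electronic energy at B3LYP-D3(BJ)/def2-SVP in the gas phase, unless something else is named, and a barrier is counted from the minimum at the reactant end of the path. The level of the optimisation comes first, with a barrier in electronic energy above the minimum at the reactant end of the path at B3LYP-D3(BJ)/def2-SVP in the gas phase that comes to 44.9 kcal/mol. What remains once the dispersion term is left out of that level? The calculation arrives at a barrier in electronic energy above the minimum at the reactant end of the path at B3LYP/def2-SVP//B3LYP-D3(BJ)/def2-SVP in the gas phase that comes to 45.5 kcal/mol. Now the basis set changes along with the rest, and a careful reader takes the cases one at a time. One such level brings a barrier in electronic energy above the minimum at the reactant end of the path at M06-2X/def2-TZVP//B3LYP-D3(BJ)/def2-SVP in the gas phase that comes to 48.3 kcal/mol. Keeping that basis set, the last level brings a barrier in electronic energy above the minimum at the reactant end of the path at ωB97M-V/def2-TZVP//B3LYP-D3(BJ)/def2-SVP in the gas phase that comes to 48.0 kcal/mol.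

What about the balance between the two ends? The level of the optimisation assigns a reaction energy of 0.6 kcal/mol in electronic energy between the minima at the two ends of the path at B3LYP-D3(BJ)/def2-SVP in the gas phase. Leaving out the dispersion term, the figure is a reaction energy of -0.4 kcal/mol in electronic energy between the minima at the two ends of the path at B3LYP/def2-SVP//B3LYP-D3(BJ)/def2-SVP in the gas phase. The third level assigns a reaction energy of -1.6 kcal/mol in electronic energy between the minima at the two ends of the path at M06-2X/def2-TZVP//B3LYP-D3(BJ)/def2-SVP in the gas phase. The fourth assigns a reaction energy of -3.0 kcal/mol in electronic energy between the minima at the two ends of the path at ωB97M-V/def2-TZVP//B3LYP-D3(BJ)/def2-SVP in the gas phase.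

How large are the differences in the barrier? The dispersion term has to be asked about on its own. Here, at B3LYP-D3(BJ)/def2-SVP, in electronic energy, the D3(BJ) dispersion term moves the barrier, counted from the minimum at the reactant end of the path, by 0.6 kcal/mol, which counts as about the same. What separates the third level from the level of the optimisation? Here, in electronic energy in the gas phase, the change from B3LYP-D3(BJ)/def2-SVP to M06-2X/def2-TZVP//B3LYP-D3(BJ)/def2-SVP raises the barrier, counted from the minimum at the reactant end of the path, by 3.4 kcal/mol. And the fourth level? Here, in electronic energy in the gas phase, the change from B3LYP-D3(BJ)/def2-SVP to ωB97M-V/def2-TZVP//B3LYP-D3(BJ)/def2-SVP raises the barrier, counted from the minimum at the reactant end of the path, by 3.1 kcal/mol.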